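`C[C:9](C)=[N+:2]=[CH-:5].C#[CH:7]`

Which bonds have to be made and broken among C5, C7, C9 and H7 in `C[C:9](C)=[N+:2]=[CH-:5].C#[CH:7]>>C#[C:7][C:9](C)(C)[N:2]=[CH2:5]`, and what barrier does the step have?

What changes in this step is this: a carbon-carbon bond forms, a carbon-hydrogen bond forms, a carbon-hydrogen bond breaks and a carbon-nitrogen double bond becomes a single bond; the class of this step holds steps that start from two molecules, taken from a public data set and computed anew, that share one pattern of such changes with it. For the class it counts which bonds change and which of them share an atom, nothing else in the molecules; no member has more than 9 non-hydrogen atoms.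

The answer starts from the drawn structures. C9-C7 and C5-H7 form, C7-H7 breaks, and C9-N2 drops to a single bond. One molecule, `[CH-:5]=[N+:2]=[C:9](C)C`, holds a chain of C5, N2 and C9, with N2 double-bonded to both of its neighbours. N2 carries a formal positive charge and C5 a formal negative charge. C5 bears one hydrogen, and C9 bears two methyl groups. The other molecule, `C#[CH:7]`, is ethyne: C7 is one carbon of the triple bond and bears H7, and the other carbon bears its own hydrogen. C7 is thus the atom that gives up H7 and takes up C9, and C5 is the atom that receives H7. The product, `C#[C:7][C:9](C)(C)[N:2]=[CH2:5]`, is neutral. C9 now bears two methyl groups, the ethynyl group through C7, and N2 by a single bond. C5 is now a methylene end, with the former H7 as its second hydrogen.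

The geometries come from B3LYP-D3(BJ)/def2-SVP; the barriers, electronic energies in the gas phase, count from the separated molecules. Between B3LYP-D3(BJ)/def2-SVP and ωB97M-V/def2-TZVP this step's barrier moves by +3.9 kcal/mol: from 11.4 kcal/mol to 15.3 kcal/mol. The class's own record, 54 steps computed alike: a median move of +3.3 kcal/mol, eight of ten from +0.2 kcal/mol to +5.4 kcal/mol: this step lies inside that span. A next step of this class computed alike: its barrier at B3LYP-D3(BJ)/def2-SVP plus the class's median, give or take 3.1 kcal/mol, is what to expect at ωB97M-V/def2-TZVP: it held in eight of ten or more of these steps. With nothing added this step's barriers at B3LYP-D3(BJ)/def2-SVP and at ωB97M-V/def2-TZVP lie 3.9 kcal/mol apart; adding the median gives 14.7 kcal/mol and leaves 0.6 kcal/mol: within the allowance. This step belongs to the 54 steps counted.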